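The one bond that has to be broken in `C[C@@H:3]1[CH:5]=[C:6](OC(F)(F)F)[O:4]1>>C/[CH:3]=[CH:5]/[C:6](OC(F)(F)F)=[O:4]` is O4-C3, and three others have to change: O4-C6 rises to a double bond, C5-C3 rises to a double bond, and C6-C5 drops to a single bond. No new bond has to be made between atoms that start apart: the two double bonds of the product are built on links that are already there. As drawn, from left to right, this step is a four-electron ring opening of a 2H-oxete. The reactant is a ring of four atoms, one oxygen and three carbons, with a carbon-carbon double bond inside it. Going round the ring, O4 is joined to C3, C3 to C5, C5 to C6, and C6 back to O4. C3 is the saturated ring carbon: it carries a methyl group and one hydrogen, and it is a stereocentre as drawn. C5 is the ring carbon that carries one hydrogen and nothing else outside the ring. C6 carries a trifluoromethoxy group, which gives it two oxygens, O4 in the ring and the oxygen of that group, and it is also the double-bond partner of C5. The bonds inside the trifluoromethoxy group are drawn alike on both sides of the arrow, and so is the bond that joins the methyl group to C3. The product is an open chain, a trifluoromethyl ester. Reading along it, the methyl group stands on C3, then comes the double bond to C5, then C6 as the ester carbon, with O4 now the carbonyl oxygen and the trifluoromethoxy group still on C6. The double bond between C3 and C5 is drawn trans, with the methyl group and C6 on opposite sides of it. The stereocentre at C3 is gone in the product, where C3 carries the methyl group, one hydrogen and the double bond to C5. C5 keeps its one hydrogen and C3 keeps its own, and the count of atoms is the same on both sides of the arrow. How far a bond has come means the share that it has made of its change in Wiberg bond order between the path's two ends; energies are electronic, at B3LYP-D3(BJ)/def2-SVP, in the gas phase, counted from the minimum at the reactant end of the path. The step has a barrier of 17.3 kcal/mol and a reaction energy of -42.2 kcal/mol. The saddle point has O4-C3 at 1.96 Å (bond order 0.48). The breaking bond has come 47% of its way at the saddle point; the 209 steps of its class computed alike show a median of 48%, eight of ten between 45% and 57%: this step lies inside that span. Of these steps the half with a reaction energy of -27.6 kcal/mol or under has its saddle points at a median of 48%, the other half at 50%: 2 points apart, the more downhill half the less far along, but step by step the tie is weak (a correlation of +0.23 between reaction energy and progress; under +0.50): in this class the two halves do not part clearly; this step is of the more downhill half. The 87 classes computed alike, cut in three by their median reaction energies: in the most downhill third (-107.9 kcal/mol to -31.5 kcal/mol) the classes' saddle points lie at a median of 27%, in the middle third at 39%, in the third at the uphill end (-9.5 kcal/mol to +39.7 kcal/mol) at 51%; this step's class, at -27.6 kcal/mol, is of the middle third; for related steps textbooks know this direction, the more downhill the earlier the saddle point, as the Hammond postulate. A next step of this step's class has 9 points to allow for around the class's median: eight of ten or more of its steps keep within that.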